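Three bonds are at stake in `COC(=O)C[CH2:3][C:6](=[O:9])[N-:1][Cl:7]>>COC(=O)C[CH2:3][N:1]=[C:6]=[O:9].[Cl-:7]`: C3-N1, C3-C6 and N1-Cl7. C3-N1 forms. C3-C6 breaks. N1-Cl7 breaks, and Cl7 leaves as chloride. As drawn, from left to right, this step is a Hofmann rearrangement of an N-haloamide anion to an isocyanate and a halide ion.

I look at what sits around these atoms. C3 is a methylene carbon, and its neighbour in the chain carries the ester group. C6 is the carbonyl carbon, bonded to O9, to C3 and to N1. N1 bears the formal negative charge and holds Cl7. In the product N1 has C3 on one side and C6 on the other, and C6-N1 rises to a double bond. So C3 moves from C6 to N1, and Cl7 departs from that same nitrogen.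

Two things are open for me. Does N1-Cl7 go ahead of the bonds at C3, or do all three change in a single event? And is there a stop on the way?

I take the lengths now. I start from C3-C6 measuring 1.54 Å at the reactant end of the path and N1-Cl7 measuring 1.82 Å. Next I have 2.06 Å for C3-N1 and 1.73 Å for C3-C6 and 2.49 Å for N1-Cl7 at the transition state.

How far has each bond come? The charges are IAO charges and the bond orders are of Wiberg's kind, in the IAO basis, at B3LYP-D3(BJ)/ma-def2-SVP (with p functions on hydrogen). N1-Cl7 stands at 70% of its change in bond order at the transition state. For the two bonds at C3, C3-C6 stands at 40% of its change in bond order, and C3-N1 stands at 29% of its change in bond order. The three forming and breaking bonds have made 46% of their change in bond order on average, and this is a central transition state.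

I go back to my two questions. On the sequence, along the path N1-Cl7 changes before C3-C6, and along the path C3-N1 lags behind N1-Cl7. On the stop, along the path the bonds change in one stage, with a synchronicity of 0.74 at the transition state.

Which atom takes up the electrons of the N1-Cl7 bond? I read a charge of -0.14 e on Cl7 at the reactant end of the path and a charge of -0.76 e on Cl7 at the transition state. Beside it, I set a charge of -0.54 e on N1 at the reactant end of the path and a charge of -0.32 e on N1 at the transition state.

What has become of C6, which ends bonded to N1 and O9 alone? At that carbon I find a C6-N1 bond order of 1.74 and a C6-O9 bond order of 1.60.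

Now the height of the step. Here the level is ωB97X-D/def2-TZVP//B3LYP-D3(BJ)/ma-def2-SVP (with p functions on hydrogen) in a conductor-like polarizable continuum model of water, energies are told in free energy (harmonic, 1 M) and a barrier is measured from the minimum at the reactant end of the path, save where something else is named; the geometries were optimised in that medium too. The climb comes out as a barrier of 19.7 kcal/mol at ωB97X-D/def2-TZVP//B3LYP-D3(BJ)/ma-def2-SVP (with p functions on hydrogen) in a conductor-like polarizable continuum model of water, in free energy (harmonic, 1 M), above the minimum at the reactant end of the path.

Where does the step end? The calculation closes it with a reaction energy of -44.0 kcal/mol at ωB97X-D/def2-TZVP//B3LYP-D3(BJ)/ma-def2-SVP (with p functions on hydrogen) in a conductor-like polarizable continuum model of water, in free energy (harmonic, 1 M), between the minima at the two ends of the path.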